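How far along its path does the saddle point of this step lie, and does the step go with its class?

Start at the reactant end of the path, before any bond has started to change, with one molecule, the diazo ketone `CC(C)OC[CH2:9][C:5](=O)[CH:2]=[N+:8]=[N-:7]`. The whole step, as drawn, is `CC(C)OC[CH2:9][C:5](=O)[CH:2]=[N+:8]=[N-:7]>>CC(C)OC[CH2:9][CH:2]=[C:5]=O.[N:8]#[N:7]`. The step drawn here, read from left to right, is a Wolff rearrangement.

Let us read the reactant along its chain. At one end stands an isopropyl group on an ether oxygen. That oxygen is bonded to a methylene carbon, and this carbon to a second methylene carbon, C9. C9 is bonded to the carbonyl carbon C5, which carries its oxygen through a double bond. C5 is bonded to C2, and C2 holds one hydrogen and the diazo group: C2 is doubly bonded to N8, which bears the formal positive charge, and N8 is doubly bonded to N7, which bears the formal negative charge. So the three carbons C9, C5 and C2 stand in a row, with the two nitrogens bonded on at its end.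

Now look at the other side of the arrow. Two molecules stand there. One is the ketene `CC(C)OC[CH2:9][CH:2]=[C:5]=O`, and the other is dinitrogen, `[N:8]#[N:7]`, whose N8-N7 bond is drawn triple. In the ketene, C2 is bonded to C9, and C5 sits between C2 and the oxygen, with a double bond on each side of it.

Comparing the two sides gives the list of changes. One bond forms: C9-C2, the new bond that joins the methylene carbon to the former diazo carbon. Two bonds break. C9-C5 breaks, and C9 leaves the carbonyl carbon. C2-N8 breaks, and the two nitrogens depart as dinitrogen. C5-C2 rises to a double bond.

Now the groups at the reacting atoms. The group that shifts from C5 to C2 is the alkyl chain, with C9 at its head and the isopropyl ether at its other end. The hydrogen on C2 stays on C2, and the carbonyl oxygen stays on C5. The ether oxygen and the isopropyl group are the same on both sides of the arrow.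

A bond's progress is the share made of its change in Wiberg bond order from end to end of the path; the energies, electronic, in the gas phase, at B3LYP-D3(BJ)/def2-SVP, count from the minimum at the reactant end of the path. 43.2 kcal/mol is the barrier, -23.1 kcal/mol the reaction energy. The saddle point in numbers: C9-C2 2.23 Å (bond order 0.17), C9-C5 1.59 Å (bond order 0.80) and C2-N8 2.20 Å (bond order 0.21). The 90 steps of its class, computed alike, have a median of 40% for how far the three forming and breaking bonds have come at the saddle point, and eight of ten lie between 39% and 41%; here it is 40% on the mean: this step lies at that median. These steps split at their median reaction energy, -23.2 kcal/mol: the more downhill half has its saddle points at a median of 40%, the other half at 40%: within a point of each other: in this class the two halves do not part; this step is of the less downhill half. Three classes computed alike, in the order of their median reaction energies, each with that median and with the median of how far the bonds have come at its saddle points: 223 steps of the kind a 1,3-dipolar cycloaddition of a nitrone to an alkyne: -43.3 kcal/mol, 31%; this step's own class, 90 steps: -23.2 kcal/mol, 40%; 32 steps of the kind a [2+2] cycloreversion of a cyclobutanone to a ketene and an alkene: +22.7 kcal/mol, 52%. A next step of this step's class has one point to allow for around the class's median: eight of ten or more of its steps keep within that. On the same geometries the more reliable ωB97M-V/def2-TZVP gives this step a barrier of 32.9 kcal/mol and a reaction energy of -33.4 kcal/mol. At ωB97M-V/def2-TZVP the median reaction energy for this step's class would be about -33 kcal/mol in place of -23.2 kcal/mol.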